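The bonds to make and break, as drawn in `C=C(O)[C:4](N)([O:8]C)[NH:7][CH3:1]>>[H]/[N:7]=[C:4](\N)C(=C)O.C[O:8][CH3:1]`: C1-O8 forms, C1-N7 breaks, O8-C4 breaks, and C4-N7 rises to a double bond. What is called its class here: steps of two public data sets, computed anew, whose bonds form, break and change in order between the same elements and in the same pattern as this one's.

One neutral molecule goes in and two neutral molecules come out. The reactant `C=C(O)[C:4](N)([NH:7][CH3:1])[O:8]C` is built around C4, a carbon with four groups on it and no hydrogen. Two of those groups take part through the atom bonded to C4: the methoxy group through O8 and the methylamino group through N7. The other two are bystanders as drawn: an amino group and a hydroxyvinyl group, which is an enol unit ending in a methylene carbon.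

Now the neighbours of the reacting atoms. N7 carries C4, C1 and one hydrogen. O8 carries C4 and a methyl group that stays on it from start to finish and has no label. C1 is the carbon of the methyl group on N7, with three hydrogens and N7 as its only heavy neighbour. So the methyl carbon C1 trades N7 for O8, and O8 parts from C4. No bond to hydrogen appears on the list of changes, and the enol carbon-carbon double bond stays as drawn. At the saddle point the reacting atoms C1, N7, C4 and O8 form a ring of four atoms.

New in the products: C4 now bears a double bond to N7, which makes `[H]/N=C(\N)C(=C)O` an amidine, and O8 now bears two methyl groups, which makes `COC` dimethyl ether.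

The geometries come from B3LYP-D3(BJ)/def2-SVP; the barriers, electronic energies in the gas phase, count from the minimum at the reactant end of the path. Between B3LYP/def2-SVP and B3LYP-D3(BJ)/def2-SVP this step's barrier moves by -0.4 kcal/mol: from 79.9 kcal/mol to 79.5 kcal/mol. For that change the class's median is -0.3 kcal/mol over 143 steps computed alike; eight of ten lie between -1.0 kcal/mol and +0.3 kcal/mol; this step lies inside that span. Between B3LYP/def2-SVP and B3LYP-D3(BJ)/def2-SVP the class's median move is small, -0.3 kcal/mol: on a next step of this class computed alike it is the allowance that counts: 0.7 kcal/mol around the barrier at B3LYP/def2-SVP with the median added, as in eight of ten or more of these steps. On this step itself 79.9 kcal/mol with the median added gives 79.6 kcal/mol, 0.1 kcal/mol from the 79.5 kcal/mol at B3LYP-D3(BJ)/def2-SVP: within that allowance; without the median added the miss is 0.4 kcal/mol; this step is itself among the 143 steps counted.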